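`CO/[CH:3]=[CH:8]/[CH:4]=[CH:7]/C.FC(F)(F)[CH:2]=[O:6]>>CO[C@H:3]1[CH:8]=[CH:4][C@@H:7](C)[C@@H:2](C(F)(F)F)[O:6]1`

`C/[CH:7]=[CH:4]/[CH:8]=[CH:3]/C#N.FC(F)(F)[CH:2]=[O:6]>>C[C@H:7]1[CH:4]=[CH:8][C@@H:3](C#N)[O:6][C@H:2]1C(F)(F)F`

One class holds both reactions shown: taken from left to right as drawn, either one is a hetero-Diels-Alder reaction of a diene with a heterodienophile.

One group is swapped between the two structures: the methoxy member carries a methoxy group on C3, the cyano member a cyano group on C3. The atom labels run alike in both, which lets one account do for the pair. On the left-hand side of each member stand two separate molecules. One is an open chain with double bonds C8-C3 and C7-C4, linked through C4-C8, with a methyl group on C7. The other is an aldehyde with the double bond C2-O6 and a trifluoromethyl group on C2. On the right-hand side of each member stands one molecule, a ring of six atoms running C3, C8, C4, C7, C2, O6. New on the right are the single bonds C7-C2 and C3-O6. C4-C8 rises to a double bond. Gone are the double bonds C8-C3, C7-C4 and C2-O6: each drops to a single bond. The swapped group stands directly on C3 on both sides, and C3 is itself an atom whose bonds change. On the left C3 is a chain end, double-bonded to C8. On the right it is a ring carbon bonded to O6 and singly bonded to C8.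

In the solvent model no structure is relaxed again: reactants and products stand as optimised in the gas phase; right-hand side less left-hand side, taken between the separate, relaxed molecules of the two sides: that is either member's reaction energy; the level B3LYP-D3(BJ)/def2-SVP and electronic energy are common to the four reaction energies; reaction energies are ranked with their signs, the more negative being the lower, and not ranked at 1.0 kcal/mol or less apart.

In the gas phase the methoxy member shows a reaction energy of -34.3 kcal/mol, the cyano member one of -23.1 kcal/mol; the methoxy member's reaction energy is the lower of the two, by 11.2 kcal/mol.

For the reaction energy in a conductor-like polarizable continuum model of toluene the calculation returns -33.3 kcal/mol for the methoxy member and -21.9 kcal/mol for the cyano member; the methoxy member's reaction energy is the lower of the two, by 11.4 kcal/mol.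

The difference, the cyano member's reaction energy less the methoxy member's, is itself a reaction energy: that of a formal exchange, the cyano member's reaction run forwards and the methoxy member's run backwards.

Between the gas phase and the conductor-like model of toluene the shifts in reaction energy are +1.0 kcal/mol for the methoxy member, +1.2 kcal/mol for the cyano member; the difference was +11.2 kcal/mol and becomes +11.4 kcal/mol: a change of 0.2 kcal/mol.

For 479 pairs from 470 reactions of the class, a pair's difference changes by a median of 0.3 kcal/mol, against 1.1 kcal/mol for a reaction energy alone, both as sizes; in eight pairs out of ten the change is 0.7 kcal/mol or less; for the 337 pairs that can be ranked in the gas phase, the ranking in the conductor-like model of toluene is the same in 324, reversed in none and too close to call in 13; that count includes this pair.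

For a pair of the class that was not counted, the difference in the gas phase serves as the estimate in the conductor-like model of toluene, to within 0.7 kcal/mol eight times out of ten; the lower member stays the lower in 324 of 337 pairs that can be ranked; single reaction energies are shifted at least twice as much, 1.1 kcal/mol against 0.3 kcal/mol in the median; agreement between the two settings is counted; the accuracy of the continuum model is a separate matter.

In this pair the difference changes by 0.2 kcal/mol, within the rule's 0.7 kcal/mol; the ranking is the same both times: the methoxy member lies lower in the gas phase and in the conductor-like model of toluene.

How often such an estimate holds was counted on some computed cases of the class; for further cases it may hold less often.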